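Start at the reactant end of the path, before any bond has started to change. The step as drawn is `COC(=O)[C:7]1=[C:9](c2ccco2)[CH2:8][O:1][C:4](=O)[CH2:6]1>>COC(=O)[C:7]([C:9](c1ccco1)=[CH2:8])=[CH2:6].O=[C:4]=[O:1]`. As drawn, from left to right, this step is a retro-hetero-Diels-Alder loss of carbon dioxide from a 3,6-dihydro-2-pyranone to a diene.

On the left stands one molecule, `COC(=O)[C:7]1=[C:9](c2ccco2)[CH2:8][O:1][C:4](=O)[CH2:6]1`; on the right stand two, the diene `[CH2:6]=[C:7]([C:9](=[CH2:8])c1ccco1)C(=O)OC` and carbon dioxide `O=[C:4]=[O:1]`. The reactant has a six-membered ring with one oxygen in it, and it reads as a cyclic ester. Walk round that ring from the oxygen. O1 is bonded to the carbonyl carbon C4 and to the methylene carbon C8. C8 is bonded to C9, C9 is double-bonded to C7, C7 is bonded to the methylene carbon C6, and C6 is bonded to C4, which brings the walk back to its start.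

Now the groups. C7 carries the methyl ester group. C9 carries the furan ring, attached through the furan carbon next to the furan oxygen. One end of the ring double bond thus bears an ester group and the other end a furan ring. C4 carries its carbonyl oxygen beside O1, and these are the two oxygens of the carbon dioxide on the right. C6 stands between C4 and the ester-bearing C7. C8 stands between O1 and the furan-bearing C9. Each of these two methylene carbons carries two hydrogens and no other group.

To get from left to right, two bonds must break: C6-C4 and C8-O1. No new bond appears between atoms that were apart; everything else is a change of order between atoms already joined. C6-C7 rises to a double bond. C9-C8 rises to a double bond. O1-C4 rises to a double bond. C7-C9 drops to a single bond. C4 departs with its two oxygens as carbon dioxide. The four carbons C6, C7, C9 and C8 stay in one chain as the diene, with C6 and C8 as its methylene ends. The ester group stays on C7 and the furan ring on C9, both now on the inner carbons of the diene.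

How far have the two breaking bonds come at the saddle point, and where does this step stand among its like?

How far a bond has come means the share that it has made of its change in Wiberg bond order between the path's two ends; energies are electronic, at B3LYP-D3(BJ)/def2-SVP, in the gas phase, counted from the minimum at the reactant end of the path. The barrier comes to 42.1 kcal/mol, the reaction energy to -4.5 kcal/mol. At the saddle point C6-C4 measures 1.79 Å (bond order 0.59) and C8-O1 measures 2.17 Å (bond order 0.29). There the two breaking bonds have come 54% of their way on the mean; in its class, 409 steps computed alike, the median is 53% and eight of ten lie between 50% and 56%: this step lies inside that span. Cut in two at their median reaction energy, -0.4 kcal/mol, these steps stand so: the half with the lower reaction energies has its saddle points at a median of 53%, the other half at 54%: within a point of each other: in this class the two halves do not part; this step is of the half with the lower reaction energies. Three classes computed alike, in the order of their median reaction energies, each with that median and with the median of how far the bonds have come at its saddle points: 67 steps of the kind an allylboration of an aldehyde: -36.4 kcal/mol, 38%; 37 steps of the kind a transfer of two hydrogens from formic acid to an imine, drawn as one step: -17.3 kcal/mol, 50%; this step's own class, 409 steps: -0.4 kcal/mol, 53%. Over the steps of this step's class the bond in C6-C4's place is the further along at the saddle point in 0 of every 100, the one in C8-O1's place in 100; in 0 the two are level or no call can be made; in this step C8-O1 is the further along. In this step's class the bonds have come within 3 points of the class's median in eight of ten or more of the steps: so much to allow for on a next step of the class.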